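In `[CH:1]#[N+:9][CH2-:4].C[N:6]=[CH2:8]>>C[N:6]1[CH2:4][N:9]=[CH:1][CH2:8]1` the one group beyond hydrogen on or next to the reacting atoms is the methyl group on N6. The step drawn here, read from left to right, is a 1,3-dipolar cycloaddition of a nitrile ylide to an imine. In the ylide, `[CH:1]#[N+:9][CH2-:4]`, the central N9 carries the positive charge, C1 at one end bears one hydrogen and is triple-bonded to N9, and C4 at the other end is a methylene carbon with the negative charge. In the imine, `C[N:6]=[CH2:8]`, C8 is a methylene end double-bonded to N6. Two bonds form: C1-C8 joins the two carbon ends, and C4-N6 joins the ylide's methylene end to the imine nitrogen. C8-N6 drops to a single bond. New in the product, `C[N:6]1[CH2:4][N:9]=[CH:1][CH2:8]1`, is a five-membered ring in which N6 has three single bonds, and C1 is double-bonded to N9, which now bears no charge. In this class two molecules meet at the saddle point; its barriers here are measured from the separated molecules, at B3LYP-D3(BJ)/def2-SVP, gas phase, on that level's own geometries and harmonic frequencies. The zero-point energy is the vibrational energy left at absolute zero; the saddle point's share less the starting point's is added to the electronic barrier. This step's barrier: 4.0 kcal/mol in electronic energy, 6.0 kcal/mol with zero-point energy; the correction is +2.0 kcal/mol. 30 steps of the class are counted: their median correction is +1.7 kcal/mol, and four of five run from +1.3 kcal/mol to +2.0 kcal/mol; this step's correction lies at the upper end of that range. With only the electronic barrier of a further step in hand: add 1.7 kcal/mol, keep 0.4 kcal/mol as margin; at least four of five counted steps lay inside. This step's own sum, 5.7 kcal/mol, misses the computed 6.0 kcal/mol by 0.3 kcal/mol: inside the margin.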